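Let us start with what you can read off the drawings, before any number. One reaction is `CC[N+:4](=[CH2:8])[O-:3].c1cc(C[C:2]#[CH:9])co1>>CC[N:4]1[CH2:8][CH:9]=[C:2](Cc2ccoc2)[O:3]1`, and the other is `CC[N+:4](=[CH2:8])[O-:3].COC(=O)OC[C:2]#[CH:9]>>CC[N:4]1[CH2:8][CH:9]=[C:2](COC(=O)OC)[O:3]1`. What sits on the reacting atoms? In both, the nitrone `[CH2:8]=[N+:4]([O-:3])CC` carries an ethyl group on N4, and C8 is a bare methylene end. C9 is the terminal alkyne carbon with its hydrogen. C2 is the internal alkyne carbon, and it bears a methylene. Which bonds must form? C8-C9 forms and O3-C2 forms, and a five-membered ring closes with N4, C8, C9, C2 and O3 in it.

And what has been changed? Only the group on that methylene. In the 3-furyl member, `[CH:9]#[C:2]Cc1ccoc1`, a furan ring is attached there through one of its ring carbons; in the methoxycarbonyloxy member, `[CH:9]#[C:2]COC(=O)OC`, a carbonate oxygen is attached. The change stands on the carbon next to C2, and no atom of the group gains a bond.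

What would you expect from these structures alone? The forecaster reasoned that the methylene would interrupt conjugation, so that both groups would act mainly through induction. It judged the furan group to be close to neutral. The forecaster argued that the carbonate oxygen would pull density out of the alkyne and make it a better acceptor. It pictured the nitrone as a dipole that would donate into the alkyne, so a better acceptor should lower the barrier. The forecaster expected the methoxycarbonyloxy member to have the lower barrier. It also reasoned that a saturated carbon would relay the effect only weakly, and it guessed a figure for the gap.

Unless something else is named, an energy here is an electronic energy at ωB97M-V/def2-TZVP on geometries from B3LYP-D3(BJ)/def2-SVP in the gas phase, and a barrier is counted from the separated molecules. The blind forecast that the methoxycarbonyloxy member would have the lower barrier holds: the barrier in electronic energy above the separated molecules at ωB97M-V/def2-TZVP//B3LYP-D3(BJ)/def2-SVP in the gas phase for the 3-furyl member, 11.3 kcal/mol, is higher than that for the methoxycarbonyloxy member, 9.6 kcal/mol. As to the size, the blind forecast of 1.3 kcal/mol for the gap by which the methoxycarbonyloxy member would lie below the other, both barriers taken in electronic energy above the separated molecules at ωB97M-V/def2-TZVP//B3LYP-D3(BJ)/def2-SVP in the gas phase, came out 0.4 kcal/mol too small, which counts as a hit. From the one member to the other, the barrier in electronic energy above the separated molecules at ωB97M-V/def2-TZVP//B3LYP-D3(BJ)/def2-SVP in the gas phase of the 3-furyl member lies 1.7 kcal/mol above that of the methoxycarbonyloxy member.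

Now look inside each transition state, and start at C2, the atom next to the methylene that carries the group. By bond order is meant the Wiberg bond order in the IAO basis, by charge the IAO charge, at B3LYP-D3(BJ)/def2-SVP. The optimised structures have C2 with a charge of 0.03 e at the transition state of the 3-furyl member and C2 with a charge of 0.01 e at the transition state of the methoxycarbonyloxy member. What about the two new bonds and the other reacting atoms? The two members are about the same in the mean share of their change in bond order that the two forming bonds have made, the charge on C8, the charge on O3, the charge on C9 and the synchronicity, all at the transition state. Where on the path do these structures stand? The transition state is early in both members.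

And where does the step end? The products are `CCN1CC=C(Cc2ccoc2)O1` and `CCN1CC=C(COC(=O)OC)O1`. The reaction energy in electronic energy between the separate, relaxed molecules of the two sides at ωB97M-V/def2-TZVP//B3LYP-D3(BJ)/def2-SVP in the gas phase for the methoxycarbonyloxy member, -52.7 kcal/mol, and that for the 3-furyl member, -52.4 kcal/mol, are about the same.

How far does the effect hang on the method? The barrier in electronic energy above the separated molecules at B3LYP-D3(BJ)/def2-SVP in the gas phase for the 3-furyl member, 5.8 kcal/mol, is higher than that for the methoxycarbonyloxy member, 4.0 kcal/mol.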